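What could the forecaster see, and what stayed hidden from it? It had the drawn step, the bonds that change, the level, the medium and the question asked. It had no energy, no distance and no bond order from the calculation. The step as drawn is `CC(C)[CH2:4][C:6]1([Se@:1](C)=[O:2])CCC1>>CC(C)[CH:4]=[C:6]1CCC1.C[Se:1][OH:2]`.

What do the structures show? The reactant holds a four-membered ring of carbon atoms. Selenium, Se1, carries a methyl group and O2, and it is joined to the ring carbon C6. The neighbour of C6 outside the ring is C4, which carries an isopropyl group and H4. On the right of the arrow stand two molecules: an alkene with its double bond reaching out of the ring, and a small selenium compound that has taken up the former H4 on O2. In the drawing H4-O2 forms, H4-C4 breaks and C6-Se1 breaks, while C4-C6 rises to a double bond and Se1-O2 drops to a single bond.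

The step drawn here, read from left to right, is a selenoxide syn elimination.

How high should the barrier be? The forecaster reasoned that C6-Se1 would be a weak, long bond. It reasoned that O2 would be a good basic acceptor held close to H4. The forecaster thought that the tertiary carbon C6 would flatten readily toward the new double bond. It argued that the isopropyl group on C4 should help the developing alkene. The forecaster expected a low barrier from all of this.

How long should the changing bonds be at the transition state? The forecaster pictured C6-Se1 as stretched a good way but still unsevered. It pictured the forming H4-O2 bond as partly made, with the hydrogen still between its two partners.

What look should the transition state have? The forecaster pictured one cyclic passage from reactant to products. It judged that the transition state would be central.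

Now to the calculation, and to the height of the climb. Here the level is ωB97M-V/def2-TZVP//B3LYP-D3(BJ)/def2-SVP in the gas phase, energies are told in electronic energy and a barrier is measured from the reactant at its lowest located minimum, save where something else is named. The step as a whole carries a 4.2 kcal/mol reaction energy at ωB97M-V/def2-TZVP//B3LYP-D3(BJ)/def2-SVP in the gas phase, in electronic energy, between the separate, relaxed molecules of the two sides. Keeping the structures of the saddle point and of the minima on both sides as B3LYP-D3(BJ)/def2-SVP gave them, the barrier in electronic energy above the reactant at its lowest located minimum in the gas phase is 19.8 kcal/mol at B3LYP-D3(BJ)/def2-SVP, 21.8 kcal/mol at B3LYP-D3(BJ)/6-31G(d), 21.7 kcal/mol at PBE0-D3(BJ)/def2-SVP, 25.7 kcal/mol at ωB97X-D/def2-SVP and 28.0 kcal/mol at ωB97M-V/def2-TZVP. The blind forecast of 18.0 kcal/mol for the barrier in electronic energy above the reactant at its lowest located minimum at ωB97M-V/def2-TZVP//B3LYP-D3(BJ)/def2-SVP in the gas phase turned out 10.0 kcal/mol too low.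

Does a surrounding continuum move the barrier? At B3LYP-D3(BJ)/def2-SVP, in electronic energy, the SMD (solvation model based on density) continuum model of acetonitrile in place of the gas phase raises the barrier, counted from the reactant at its lowest located minimum, by 2.2 kcal/mol. For the other solvent, at B3LYP-D3(BJ)/def2-SVP, in electronic energy, the SMD (solvation model based on density) continuum model of toluene in place of the gas phase moves the barrier, counted from the reactant at its lowest located minimum, by 0.9 kcal/mol: the two values count as about the same.

What moves at the saddle point? The optimised structure has a single imaginary frequency of 761i cm-1. Within that motion, H4-O2 makes up 58% of the stretching of the three forming and breaking bonds in the imaginary mode, H4-C4 makes up 41% of the stretching of the three forming and breaking bonds in the imaginary mode, and C6-Se1 makes up 1% of the stretching of the three forming and breaking bonds in the imaginary mode. The chain of atoms that runs from the migrating hydrogen to selenium has an angle H4-C4-C6-Se1 of -4° at the transition state.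

How long are the changing bonds? The bond between the ring carbon and selenium comes first in this account: the path goes from a C6-Se1 distance of 2.03 Å at the reactant end of the path to a C6-Se1 distance of 2.58 Å at the transition state. The forecast of 2.45 Å for C6-Se1 turned out 0.13 Å too short, which counts as a hit.

Then the hydrogen. On the carbon side the path goes from an H4-C4 distance of 1.10 Å at the reactant end of the path to an H4-C4 distance of 1.27 Å at the transition state. On the oxygen side, the product end has an H4-O2 distance of 0.98 Å at the product end of the path, and the transition state has an H4-O2 distance of 1.35 Å at the transition state. The forecast of 1.25 Å for H4-O2 turned out 0.10 Å too short, which counts as a hit.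

How is the electron density shared out at that point? The charges are IAO charges and the bond orders are of Wiberg's kind, in the IAO basis, at B3LYP-D3(BJ)/def2-SVP. Around the migrating hydrogen the transition state has an H4-O2 bond order of 0.35 at the transition state and an H4-C4 bond order of 0.54. Between the heavier atoms it has a C6-Se1 bond order of 0.38 and a C4-C6 bond order of 1.30.

And the charges on the two atoms of the selenium group? Selenium shows a charge of 1.05 e on Se1 at the reactant end of the path and then a charge of 0.66 e on Se1 at the transition state. Oxygen shows a charge of -0.87 e on O2 at the reactant end of the path and then a charge of -0.73 e on O2 at the transition state.

Last comes the look of the transition state, and with it the distance each bond has covered. H4-O2 has covered 43% of the way to its product bond order, H4-C4 has covered 44% of the way to its product bond order, and C6-Se1 has covered 52% of the way to its product bond order. At the transition state, H4-C4 and H4-O2 are about equally far along. The three forming and breaking bonds have made 46% of their change in bond order on average at the transition state, with a synchronicity of 0.94 at the transition state. Along the path the bonds change in one stage. The blind forecast that the transition state would be central holds: the saddle point is central.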